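The reactant `[CH2:9]=[CH:2][CH2:7][S:8][C:4](=[CH2:1])OC(F)(F)F` carries two alkene units joined through sulfur. C4 bears three things: the terminal methylene C1 by a double bond, the trifluoromethoxy group through its oxygen, and the sulfur S8. On the other side of S8 stands an allyl group, in which the methylene C7 is attached to C2 and C2 is doubly bonded to the terminal methylene C9. Counting along the chain C1, C4, S8, C7, C2, C9 gives six atoms with a double bond at each end and a single bond, S8-C7, in the middle. With its labels, the reaction is `FC(F)(F)O[C:4]([S:8][CH2:7][CH:2]=[CH2:9])=[CH2:1]>>FC(F)(F)O[C:4](=[S:8])[CH2:1][CH2:9][CH:2]=[CH2:7]`. The two methylene ends meet, and C1-C9 forms. In the same step S8-C7 breaks. The remaining four bonds of the chain exchange their character: C4-S8 rises to a double bond, C7-C2 rises to a double bond, C1-C4 drops to a single bond and C2-C9 drops to a single bond. The product `[CH2:7]=[CH:2][CH2:9][CH2:1][C:4](=[S:8])OC(F)(F)F` therefore holds a thiocarbonyl group at C4, still bearing the trifluoromethoxy group, and a new terminal alkene between C2 and C7. At the saddle point the reacting atoms form a ring of six atoms in a chair shape.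

The saddle point and the minima on both sides were optimised at B3LYP-D3(BJ)/def2-SVP, and every other level enters as a single point on those structures. How high is the barrier, and by how much does the number differ when another level evaluates the same structures? The convention comes before any number: energies are given in electronic energy at B3LYP-D3(BJ)/def2-SVP in the gas phase, unless something else is named, and a barrier is counted from the reactant at its lowest located minimum.

The shifts are told from the geometry's own level outward. In the calculation, going from B3LYP-D3(BJ)/def2-SVP to M06-2X/6-311+G(d,p)//B3LYP-D3(BJ)/def2-SVP, in electronic energy in the gas phase, raises the barrier, counted from the reactant at its lowest located minimum, by 3.5 kcal/mol. With the same basis set but another functional, going from B3LYP-D3(BJ)/def2-SVP to ωB97X-D/6-311+G(d,p)//B3LYP-D3(BJ)/def2-SVP, in electronic energy in the gas phase, raises the barrier, counted from the reactant at its lowest located minimum, by 5.4 kcal/mol. For the remaining level, going from B3LYP-D3(BJ)/def2-SVP to ωB97M-V/def2-TZVP//B3LYP-D3(BJ)/def2-SVP, in electronic energy in the gas phase, raises the barrier, counted from the reactant at its lowest located minimum, by 6.2 kcal/mol.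

What are the barriers themselves? The starting value for this rearrangement is a 17.5 kcal/mol barrier in electronic energy above the reactant at its lowest located minimum at B3LYP-D3(BJ)/def2-SVP in the gas phase. The single points then yield a 21.1 kcal/mol barrier in electronic energy above the reactant at its lowest located minimum at M06-2X/6-311+G(d,p)//B3LYP-D3(BJ)/def2-SVP in the gas phase. Next in the order of levels comes a 23.0 kcal/mol barrier in electronic energy above the reactant at its lowest located minimum at ωB97X-D/6-311+G(d,p)//B3LYP-D3(BJ)/def2-SVP in the gas phase. The series of computed values closes with a 23.8 kcal/mol barrier in electronic energy above the reactant at its lowest located minimum at ωB97M-V/def2-TZVP//B3LYP-D3(BJ)/def2-SVP in the gas phase.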